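What happens when this alpha-oxoketene meets this aryl alkyne, and how high is the barrier?

In `FC(F)(F)[C:3]([CH:4]=[C:7]=[O:8])=[O:10].Fc1ccc([C:2]#[CH:5])cc1>>Fc1ccc(-[c:2]2[c:7](=[O:8])[cH:4][c:3](C(F)(F)F)[o:10][cH:5]2)cc1`, a trifluoromethyl group sits on C3, next to the ketone oxygen O10, and an aryl ring sits on C2, next to the alkyne end C5. The step drawn here, read from left to right, is a [4+2] cycloaddition of an alpha-oxoketene with an alkyne to a 4H-pyran-4-one.

Take the left-hand molecule, `[O:8]=[C:7]=[CH:4][C:3](=[O:10])C(F)(F)F`, atom by atom. C3 is a ketone carbon: it holds O10 by a double bond, and the trifluoromethyl group and C4 by single bonds. C4 bears one hydrogen and is joined by a double bond to C7. C7 is the ketene carbon, double-bonded to both C4 and O8. The chain O10, C3, C4, C7 is the four-atom unit of the reaction. The other molecule, `[CH:5]#[C:2]c1ccc(F)cc1`, is a terminal alkyne: C2 and C5 share a triple bond, C5 bears a hydrogen, and C2 bears a phenyl ring with a fluorine para to the alkyne.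

Two bonds form, and each joins an end of the four-atom unit to an end of the alkyne. O10-C5 is a new bond from the ketone oxygen to the alkyne carbon that bears the hydrogen. C7-C2 is a new bond from the ketene carbon to the alkyne carbon that bears the aryl ring. Within the four-atom unit, C3-C4 rises to a double bond, while O10-C3 and C4-C7 each drop to a single bond. In the alkyne, C5-C2 drops from a triple to a double bond.

The product, `[O:8]=[c:7]1[cH:4][c:3](C(F)(F)F)[o:10][cH:5][c:2]1-c1ccc(F)cc1`, has a new six-membered ring of five carbons and one oxygen. O10 now stands in that ring between C3 and C5, and C7 is a ring carbon bearing O8.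

B3LYP-D3(BJ)/def2-SVP for energies, geometries and harmonic frequencies alike, ideal gases at 298.15 K and 1 atm each; in this class two molecules meet at the saddle point, and barriers count from the separated molecules. Added here are the changes in zero-point energy and thermal enthalpy and the entropy term, which is minus the temperature times the change in entropy. In electronic energy 16.0 kcal/mol, in free energy 29.2 kcal/mol: this reaction's correction comes to +13.2 kcal/mol. Two molecules become one unit at the saddle point, so free motion turns into vibration: the entropy term alone comes to +12.7 kcal/mol. 239 reactions of the class are counted: their median correction is +12.7 kcal/mol, and four of five run from +11.4 kcal/mol to +13.9 kcal/mol; here it lies inside that range. Among these reactions a correction of +12.7 kcal/mol brought the electronic barrier to the one in free energy, within a margin of 1.3 kcal/mol, in at least four cases in five. 16.0 kcal/mol plus 12.7 kcal/mol makes 28.7 kcal/mol; computed: 29.2 kcal/mol; the gap, 0.5 kcal/mol, lies inside the margin. With the geometries unchanged, a better level, ωB97M-V/def2-TZVP, gives this step an electronic barrier of 23.7 kcal/mol.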